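Question: which bonds change in `C/[N+:9]([CH2-:3])=[CH:6]\C#N.FC(F)(F)[CH:5]=[CH2:2]>>C[N:9]1[CH2:3][CH2:2][C@H:5](C(F)(F)F)[C@@H:6]1C#N`, and how high is the barrier of that step?

Answer: the ylide carries its groups on three atoms in a row. C6 bears the cyano group and one hydrogen, and a double bond is drawn from it to N9. N9 bears a methyl group and a formal positive charge. C3 is a methylene end with a formal negative charge, bonded to N9. The ylide thus offers a chain of three atoms, C3, N9 and C6, with a carbon at each end. In the alkene, C5 bears the trifluoromethyl group and one hydrogen, C2 is the terminal methylene, and a double bond is drawn between them.

The labels of the product say which end meets which. C6-C5 forms, a new bond between the carbon with the cyano group and the carbon with the trifluoromethyl group. C3-C2 forms, a new bond between the two methylene ends. C5-C2 drops to a single bond. Two bonds form, and no bond is marked as breaking.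

The product is a pyrrolidine, a five-membered ring of one nitrogen and four carbons. Going round it, N9 is bonded to C3, C3 to C2, C2 to C5, C5 to C6 and C6 back to N9. N9 now has three single bonds, to the methyl group, to C3 and to C6, and the formal charges are gone. The cyano group remains on C6 and the trifluoromethyl group on C5, and each of these two ring carbons is a stereocentre as drawn. Every atom of both reactants ends up in the product. The calculation takes this change as one step through a saddle point of endo shape.

No structure was relaxed in a solvent: each number there rests on single points at the gas-phase geometries and is set against the gas phase; energies are electronic, at B3LYP-D3(BJ)/def2-SVP, the barrier counted from the complex of the two partners; 0.5 kcal/mol or less counts as about the same.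

The calculation gives the endo saddle point a barrier of 2.5 kcal/mol in the gas phase.

In acetonitrile the conductor-like model raises the barrier by 0.4 kcal/mol and SMD raises it by 0.5 kcal/mol: both count as about the same as in the gas phase.

In toluene the conductor-like model raises the barrier by 0.2 kcal/mol and SMD raises it by 0.4 kcal/mol: both count as about the same as in the gas phase.

Between the two solvents in the conductor-like model the barrier differs by 0.2 kcal/mol, which counts as about the same.

The charges are IAO charges.

The labelled atoms are C3 and C6, the end carbons of the ylide chain, N9, the nitrogen between them, and C5 and C2, the alkene carbons; at them C6-C5 forms, C3-C2 forms and C5-C2 drops to a single bond.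

The labelled atoms bear about as much charge, whatever its sign, at the transition state as at the reactant end of the path.

Take 100 steps computed alike whose labelled atoms bear about as much charge, signs aside, at the transition state: acetonitrile in the conductor-like model lowers the barrier in 48 of them, leaves it about the same in 35 and raises it in 17; this step is among the 35 with about the same barrier; in SMD acetonitrile leaves this step's barrier about the same.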